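`COc1ccccc1[SiH2:6][C:1](C)=[O:2]`

On Si6 of `COc1ccccc1[SiH2:6][C:1](C)=[O:2]` sit two hydrogens and a benzene ring, and that ring carries a methoxy group on the carbon next to the one bonded to silicon. Si6 is also bonded to C1, which bears a methyl group and the doubly bonded O2. The reaction as drawn is `COc1ccccc1[SiH2:6][C:1](C)=[O:2]>>COc1ccccc1[SiH2:6][O:2][C:1]C`.

As drawn, from left to right, this step is a 1,2-shift of silicon from carbon to oxygen in an acylsilane.

Which bonds change? Si6-O2 forms and Si6-C1 breaks, while C1-O2 drops to a single bond. C1 then holds only the methyl group and O2.

Which way should the energy go? The forecaster reasoned that the preference of silicon for oxygen over carbon would favour the product. The forecaster judged that losing the carbonyl pi bond and creating a carbene would cost more than the bond exchange could recover. The step should therefore be clearly endothermic.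

What should the climb look like? The forecaster pictured silicon bridging C1 and O2 at the saddle point. The forecaster concluded that the barrier would have to exceed the endothermicity. The forecaster thought that the methoxy oxygen could lend a lone pair to silicon. The methyl group on C1 should give the carbene centre slight help. These effects should trim the barrier somewhat.

How high is the barrier in the calculation? Barriers are counted from the reactant at its lowest located minimum; unless something else is named they are given in electronic energy, in the gas phase, at ωB97M-V/def2-TZVP//B3LYP-D3(BJ)/def2-SVP. For the saddle point of this shift the calculation gives a barrier in electronic energy above the reactant at its lowest located minimum at ωB97M-V/def2-TZVP//B3LYP-D3(BJ)/def2-SVP in the gas phase that comes to 31.5 kcal/mol. The blind forecast of 30.0 kcal/mol for the barrier in electronic energy above the reactant at its lowest located minimum at ωB97M-V/def2-TZVP//B3LYP-D3(BJ)/def2-SVP in the gas phase lies 1.5 kcal/mol under the calculated value and counts as a hit.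

What do other levels make of the same geometries? With the saddle point and the minima on both sides kept as optimised at B3LYP-D3(BJ)/def2-SVP, the barrier in electronic energy above the reactant at its lowest located minimum in the gas phase comes to 38.3 kcal/mol at B3LYP-D3(BJ)/def2-SVP, 35.2 kcal/mol at B3LYP-D3(BJ)/def2-TZVP, 37.9 kcal/mol at PBE0-D3(BJ)/def2-SVP and 31.5 kcal/mol at ωB97M-V/def2-TZVP. Set against the level of the geometries, going from B3LYP-D3(BJ)/def2-SVP to B3LYP-D3(BJ)/def2-TZVP//B3LYP-D3(BJ)/def2-SVP, in electronic energy in the gas phase, lowers the barrier, counted from the reactant at its lowest located minimum, by 3.1 kcal/mol. Beside that, going from B3LYP-D3(BJ)/def2-SVP to PBE0-D3(BJ)/def2-SVP//B3LYP-D3(BJ)/def2-SVP, in electronic energy in the gas phase, moves the barrier, counted from the reactant at its lowest located minimum, by 0.4 kcal/mol, which counts as about the same.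

What does a surrounding continuum do to the barrier? Going from the gas phase to a conductor-like polarizable continuum model of acetonitrile at B3LYP-D3(BJ)/def2-SVP, in electronic energy, moves the barrier, counted from the reactant at its lowest located minimum, by 0.2 kcal/mol, which counts as about the same. Next, going from the gas phase to the SMD (solvation model based on density) continuum model of acetonitrile at B3LYP-D3(BJ)/def2-SVP, in electronic energy, moves the barrier, counted from the reactant at its lowest located minimum, by 0.2 kcal/mol, which counts as about the same. Then, for the other solvent, going from the gas phase to a conductor-like polarizable continuum model of toluene at B3LYP-D3(BJ)/def2-SVP, in electronic energy, moves the barrier, counted from the reactant at its lowest located minimum, by 0.1 kcal/mol, which counts as about the same. Last, going from the gas phase to the SMD (solvation model based on density) continuum model of toluene at B3LYP-D3(BJ)/def2-SVP, in electronic energy, moves the barrier, counted from the reactant at its lowest located minimum, by 0.3 kcal/mol, which counts as about the same.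

Where does the step lead?

The calculation gives a reaction energy of 33.2 kcal/mol in electronic energy between the minima at the two ends of the path at B3LYP-D3(BJ)/def2-SVP in the gas phase.

The step carries a reaction energy of 26.6 kcal/mol in electronic energy between the minima at the two ends of the path at ωB97M-V/def2-TZVP//B3LYP-D3(BJ)/def2-SVP in the gas phase.

It also shows a reaction energy of 28.0 kcal/mol in electronic energy between the separate, relaxed molecules of the two sides at ωB97M-V/def2-TZVP//B3LYP-D3(BJ)/def2-SVP in the gas phase.

The blind forecast of 22.0 kcal/mol for the reaction energy in electronic energy between the separate, relaxed molecules of the two sides at ωB97M-V/def2-TZVP//B3LYP-D3(BJ)/def2-SVP in the gas phase lies 6.0 kcal/mol under the calculated value.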